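On the board we have `CC(C)[C:3]1=[CH:1][CH2:7][S:9](=O)(=O)[C@H:8]1C>>CC(C)/[C:3]([CH:1]=[CH2:7])=[CH:8]\C.O=[S:9]=O`. Let us read the left side slowly. The ring as drawn has five members. S9 carries two oxygens and is bonded to C7 and to C8. C7 is a methylene carbon with nothing else on it. C8 bears a methyl group and one hydrogen, and it is the stereocentre. C3 bears the isopropyl group and is joined to C8. C1, with its one hydrogen, is joined to C3 by the drawn double bond and to C7 by a single bond.

As drawn, from left to right, this step is a cheletropic loss of sulfur dioxide from a 3-sulfolene to a diene.

Reading across the arrow, C7-S9 and C8-S9 break, and sulfur leaves with its two oxygens. C7-C1 rises to a double bond, C3-C8 rises to a double bond, and C1-C3 drops to a single bond.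

Which number, then, do we call the barrier of this step? How far does it move when we change the kind of energy, then the method, then the medium?

We fix our convention: energies are given in electronic energy at ωB97M-V/def2-TZVP//B3LYP-D3(BJ)/def2-SVP in the gas phase, unless something else is named, and a barrier is counted from the reactant at its lowest located minimum. For this saddle point the calculation gives a barrier of 33.9 kcal/mol in electronic energy above the reactant at its lowest located minimum at ωB97M-V/def2-TZVP//B3LYP-D3(BJ)/def2-SVP in the gas phase.

Now we walk through the kinds of energy. Zero-point energy is the vibrational energy that a molecule retains even in its lowest vibrational state. With that term included we stand at a barrier of 31.9 kcal/mol in electronic energy with zero-point energy above the reactant at its lowest located minimum at ωB97M-V/def2-TZVP//B3LYP-D3(BJ)/def2-SVP in the gas phase. Next in line is a barrier of 32.3 kcal/mol in enthalpy above the reactant at its lowest located minimum at ωB97M-V/def2-TZVP//B3LYP-D3(BJ)/def2-SVP in the gas phase. Then comes a barrier of 31.7 kcal/mol in free energy (harmonic, 1 atm) above the reactant at its lowest located minimum at ωB97M-V/def2-TZVP//B3LYP-D3(BJ)/def2-SVP in the gas phase. A different handling of the low modes brings a barrier of 31.4 kcal/mol in free energy (low modes after Grimme, 1 atm) above the reactant at its lowest located minimum at ωB97M-V/def2-TZVP//B3LYP-D3(BJ)/def2-SVP in the gas phase. Changing the standard state leaves us with a barrier of 31.7 kcal/mol in free energy (harmonic, 1 M) above the reactant at its lowest located minimum at ωB97M-V/def2-TZVP//B3LYP-D3(BJ)/def2-SVP in the gas phase. The last variant of this series is a barrier of 31.4 kcal/mol in free energy (low modes after Grimme, 1 M) above the reactant at its lowest located minimum at ωB97M-V/def2-TZVP//B3LYP-D3(BJ)/def2-SVP in the gas phase.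

Next we keep the geometries and change the method. On the geometries optimised at B3LYP-D3(BJ)/def2-SVP, the saddle point's and those of the minima on both sides, the barrier in electronic energy above the reactant at its lowest located minimum in the gas phase comes to 19.7 kcal/mol at B3LYP-D3(BJ)/def2-SVP, 28.1 kcal/mol at M06-2X/6-311+G(d,p), 33.7 kcal/mol at ωB97X-D/def2-TZVP and 33.9 kcal/mol at ωB97M-V/def2-TZVP. We take the shifts one method at a time. Set against B3LYP-D3(BJ)/def2-SVP, M06-2X/6-311+G(d,p)//B3LYP-D3(BJ)/def2-SVP raises the barrier, counted from the reactant at its lowest located minimum, by 8.4 kcal/mol, both in electronic energy in the gas phase. Set against B3LYP-D3(BJ)/def2-SVP, ωB97X-D/def2-TZVP//B3LYP-D3(BJ)/def2-SVP raises the barrier, counted from the reactant at its lowest located minimum, by 14.0 kcal/mol, both in electronic energy in the gas phase.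

Last, we surround the molecule with a continuum. Going from the gas phase to a conductor-like polarizable continuum model of acetonitrile at B3LYP-D3(BJ)/def2-SVP, in electronic energy, raises the barrier, counted from the reactant at its lowest located minimum, by 1.3 kcal/mol. With the second model for that medium, going from the gas phase to the SMD (solvation model based on density) continuum model of acetonitrile at B3LYP-D3(BJ)/def2-SVP, in electronic energy, raises the barrier, counted from the reactant at its lowest located minimum, by 1.3 kcal/mol. Turning to the other medium, going from the gas phase to a conductor-like polarizable continuum model of toluene at B3LYP-D3(BJ)/def2-SVP, in electronic energy, moves the barrier, counted from the reactant at its lowest located minimum, by 0.8 kcal/mol, which counts as about the same. The second model there tells us that going from the gas phase to the SMD (solvation model based on density) continuum model of toluene at B3LYP-D3(BJ)/def2-SVP, in electronic energy, moves the barrier, counted from the reactant at its lowest located minimum, by 0.8 kcal/mol, which counts as about the same.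

Where does the step lead? On the right of the arrow stand `C=C/C(=C/C)C(C)C` and `O=S=O`. For the step as drawn we have a reaction energy of 1.3 kcal/mol in electronic energy between the minima at the two ends of the path at B3LYP-D3(BJ)/def2-SVP in the gas phase. Beside it stands a reaction energy of 14.7 kcal/mol in electronic energy between the minima at the two ends of the path at ωB97M-V/def2-TZVP//B3LYP-D3(BJ)/def2-SVP in the gas phase.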